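The forecaster had the two drawn structures, the list of bonds that change, the method and the question. It had no energy, no distance and no bond order from any calculation.

The starting material `C[C:4]1=[N:2][CH:3](C)[C:6]1=O` is a ring of four atoms. C4 carries a methyl group and is doubly bonded to N2. N2 is singly bonded to C3, which bears a hydrogen and a second methyl group. C6 is the ring carbonyl carbon and joins C3 to C4. In the product `C/[CH:3]=[N:2]\[C:4](C)=[C:6]=O` the ring is open. C3-C6 breaks. C3-N2 rises to a double bond, C4-N2 drops to a single bond, and C4-C6 rises to a double bond, so C6 ends up as the middle carbon of a ketene unit. All four reacting atoms are ring atoms, and the labelled change reads `C[C:4]1=[N:2][CH:3](C)[C:6]1=O>>C[C:4](/[N:2]=[CH:3]\C)=[C:6]=O`.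

From these drawings the forecaster reasoned that the opening is an electrocyclic one, with the loss of the sigma bond paid back by the pi bonds that appear alongside it. It thought that the growing ketene and the new conjugated imine should steady the transition state. The nitrogen lone pair and the two methyl groups were expected to trim the climb a little further. By analogy with the opening of the all-carbon ring ketones, the forecaster expected a barrier of middling height. For the geometry, the forecaster pictured the breaking bond stretched past an ordinary single bond, with the pi electrons partly spread over the chain. The saddle point should then lie in the middle of the path.

How does the ring come apart in the calculation? As to the course, the path runs in one stage. The bond to watch is the one that is lost. The calculation gives C3-C6 at 1.55 Å at the reactant end of the path and C3-C6 at 2.20 Å at the transition state. On that distance: the forecast of 2.10 Å for C3-C6 was 0.10 Å too short, which counts as a hit.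

Next comes the question of how much bonding is left at that distance. A word on definitions: bond orders are Wiberg bond orders in the IAO basis and charges are IAO charges, at B3LYP-D3(BJ)/def2-SVP. The calculation gives a C3-C6 bond order of 0.38 at the transition state. The other three ring bonds can be read at the same point: the calculation finds a C4-C6 bond order of 1.23, a C4-N2 bond order of 1.48 and a C3-N2 bond order of 1.36. The charges at the two ends of the breaking bond are worth a look as well. For the carbonyl carbon the calculation gives 0.34 e on C6 at the reactant end of the path and 0.29 e on C6 at the transition state. For the methyl-bearing carbon it gives -0.04 e on C3 at the reactant end of the path and -0.07 e on C3 at the transition state. Counted as progress, C3-C6 has made 63% of its change in bond order. On the place of the saddle point along the path: the blind forecast that the transition state would be central does not hold: the saddle point is late.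

That leaves the energies, and here the convention has to be set down: the level is M06-2X/def2-TZVP//B3LYP-D3(BJ)/def2-SVP in the gas phase and the energies are given in electronic energy, unless something else is named; a barrier is counted from the minimum at the reactant end of the path. Across the whole step the calculation gives a reaction energy in electronic energy between the minima at the two ends of the path at M06-2X/def2-TZVP//B3LYP-D3(BJ)/def2-SVP in the gas phase that comes to 4.9 kcal/mol. The height of the climb was checked with three functionals on the same geometries. The method used for the geometries gives a barrier of 35.0 kcal/mol in electronic energy above the minimum at the reactant end of the path at B3LYP-D3(BJ)/def2-SVP in the gas phase. A second functional gives a barrier of 40.6 kcal/mol in electronic energy above the minimum at the reactant end of the path at ωB97M-V/def2-TZVP//B3LYP-D3(BJ)/def2-SVP in the gas phase. The third gives a barrier of 39.8 kcal/mol in electronic energy above the minimum at the reactant end of the path at M06-2X/def2-TZVP//B3LYP-D3(BJ)/def2-SVP in the gas phase. On the barrier: the blind forecast of 27.0 kcal/mol for the barrier in electronic energy above the minimum at the reactant end of the path at M06-2X/def2-TZVP//B3LYP-D3(BJ)/def2-SVP in the gas phase was 12.8 kcal/mol too low.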